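`[Cl:7][C:3][Cl:8].CC[C:9]#[C:1]c1ccccc1OC>>CC[C:9]1=[C:1](c2ccccc2OC)[C:3]1([Cl:7])[Cl:8]`

`[Cl:7][C:3][Cl:8].CC[C:9]#[C:1]c1cc(F)cc(F)c1>>CC[C:9]1=[C:1](c2cc(F)cc(F)c2)[C:3]1([Cl:7])[Cl:8]`

Taken from left to right as drawn, the one reaction is an addition of a singlet carbene to an alkyne (a cyclopropene forms) and so is the other.

The 2-methoxyphenyl member and the 3,5-difluorophenyl member use the same carbene, with C3 carrying Cl7 and Cl8, and in both the alkyne has an ethyl group on C9. The left-hand side of each reaction is two molecules: that carbene and an alkyne, with a triple bond between C9 and C1. The right-hand side of each is one molecule, a cyclopropene whose three-membered ring is made up of C1, C3 and C9. Two bonds form, C3-C9 and C3-C1, and C3 becomes the ring carbon that holds both chlorines. C9-C1 is a triple bond on the left-hand side and a double bond in the ring on the right-hand side. No bond is gone outright, and every atom of the left-hand side stands in the product. The one group that is changed is the substituted phenyl ring on C1. It sits directly on an atom whose bonds change, on the alkyne carbon on the left-hand side and on a ring carbon of the cyclopropene on the right-hand side. In the 2-methoxyphenyl member, the methoxy group stands on the ring carbon next to the one bonded to C1. In the 3,5-difluorophenyl member, the two fluorine atoms stand two ring carbons away from that carbon, one on each side.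

Lower means more negative or less positive, and a lower member is named only where the two differ by more than 1.0 kcal/mol; right-hand side less left-hand side, taken between the separate, relaxed molecules of the two sides: that is either member's reaction energy; only the kind of energy changes; level and medium stay B3LYP-D3(BJ)/def2-SVP and the gas phase; structures are not part of the comparison: reactants and products are those of B3LYP-D3(BJ)/def2-SVP, and so are the harmonic frequencies; the conditions behind a free energy are an ideal gas at 1 atm for each molecule, and 298.15 K; where two molecules become one, the free motion of two is traded for vibration in one, and the entropy so lost puts the reaction energy in free energy above the electronic one.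

For the reaction energy in electronic energy the calculation returns -78.0 kcal/mol for the 2-methoxyphenyl member and -74.7 kcal/mol for the 3,5-difluorophenyl member: the 2-methoxyphenyl member is lower in reaction energy by 3.3 kcal/mol.

The reaction energies in free energy are -61.5 kcal/mol (the 2-methoxyphenyl member) and -57.8 kcal/mol (the 3,5-difluorophenyl member), so that the 2-methoxyphenyl member lies 3.7 kcal/mol lower.

Subtracting the 2-methoxyphenyl member's reaction energy from the 3,5-difluorophenyl member's gives the energy of a formal exchange: the 3,5-difluorophenyl member's reaction forwards, the 2-methoxyphenyl member's backwards.

Between electronic energy and free energy the shifts in reaction energy are +16.5 kcal/mol for the 2-methoxyphenyl member, +16.9 kcal/mol for the 3,5-difluorophenyl member; the difference was +3.3 kcal/mol and becomes +3.7 kcal/mol: a change of 0.4 kcal/mol.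

Within the class (177 counted pairs from 135 reactions), the median shift of a reaction energy is 15.8 kcal/mol in size, the median change of a difference 0.5 kcal/mol; eight in ten differences change by 1.0 kcal/mol or less; for the 79 pairs that can be ranked in electronic energy, the ranking in free energy is the same in 53, reversed in none and too close to call in 26; this pair was itself counted.

If a further pair from the class is to be judged, take the difference as it stands in electronic energy and use that value in free energy: eight pairs out of ten stay within 1.0 kcal/mol; the ranking is kept in 53 of 79 ranked pairs; one reaction energy alone shifts by 15.8 kcal/mol in the median, at least double the 0.5 kcal/mol of a difference; whether the harmonic treatment is right in itself, these counts do not say.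

This pair: a change of 0.4 kcal/mol in the difference, within the 1.0 kcal/mol that covers eight pairs in ten; in electronic energy as in free energy, the lower reaction energy belongs to the 2-methoxyphenyl member.

How often such an estimate holds was counted on some computed cases of the class; for further cases it may hold less often.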